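`CN1[CH2:7][C:6](C(C)(C)C)=[C:9](C)[CH2:3]1`

Start with the ring nitrogen, which carries a methyl group. On one side of it stands C3, a methylene carbon that holds H3, and the next ring atom, C9, bears a methyl group. On the other side stands C7, a methylene carbon that holds H7, and the next ring atom, C6, bears the tert-butyl group. C6 and C9 share the ring's double bond. The step as drawn is `CN1[CH2:7][C:6](C(C)(C)C)=[C:9](C)[CH2:3]1>>Cn1[cH:7][c:6](C(C)(C)C)[c:9](C)[cH:3]1.[H][H]`. As drawn, from left to right, this step is a loss of dihydrogen from a five-membered ring (a 1,4-elimination across the ring). Reading the drawing, C3-H3 and H7-C7 break and H7-H3 forms. C7-C6 and C9-C3 gain double-bond character, and C6-C9 drops to a single bond.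

From the structures alone, the forecaster reasoned that two strong carbon-hydrogen bonds would have to be largely broken before the hydrogen-hydrogen bond and the new aromatic ring paid anything back. The two hydrogens would also have to come close across the ring, and that should make the elimination hard. The forecaster thought the nitrogen lone pair would help somewhat by feeding electrons into the forming ring. For the overall energy, the forecaster thought that the gain from the new ring would roughly balance the cost of trading two carbon-hydrogen bonds for one hydrogen-hydrogen bond and an extra carbon-carbon pi bond. That balance should leave the step slightly downhill.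

The level is ωB97M-V/def2-TZVP//B3LYP-D3(BJ)/def2-SVP in the gas phase and the energies are given in electronic energy, unless something else is named; a barrier is counted from the reactant at its lowest located minimum. For the climb to the saddle point, the calculation finds a barrier of 47.1 kcal/mol in electronic energy above the reactant at its lowest located minimum at ωB97M-V/def2-TZVP//B3LYP-D3(BJ)/def2-SVP in the gas phase. The blind forecast of 42.0 kcal/mol for the barrier in electronic energy above the reactant at its lowest located minimum at ωB97M-V/def2-TZVP//B3LYP-D3(BJ)/def2-SVP in the gas phase lies 5.1 kcal/mol under the calculated value.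

A chemist reading this will want to see the same climb under other methods. Side by side, with the saddle point and the minima on both sides kept as optimised at B3LYP-D3(BJ)/def2-SVP, the barrier in electronic energy above the reactant at its lowest located minimum in the gas phase comes to 44.9 kcal/mol at B3LYP-D3(BJ)/def2-SVP, 47.5 kcal/mol at B3LYP-D3(BJ)/6-31G(d), 49.3 kcal/mol at M06-2X/6-31G(d), 44.1 kcal/mol at PBE0-D3(BJ)/def2-TZVP and 47.1 kcal/mol at ωB97M-V/def2-TZVP. Taking these one at a time, going from B3LYP-D3(BJ)/def2-SVP to B3LYP-D3(BJ)/6-31G(d)//B3LYP-D3(BJ)/def2-SVP, in electronic energy in the gas phase, raises the barrier, counted from the reactant at its lowest located minimum, by 2.6 kcal/mol. Next, going from B3LYP-D3(BJ)/def2-SVP to M06-2X/6-31G(d)//B3LYP-D3(BJ)/def2-SVP, in electronic energy in the gas phase, raises the barrier, counted from the reactant at its lowest located minimum, by 4.4 kcal/mol. Finally, going from B3LYP-D3(BJ)/def2-SVP to PBE0-D3(BJ)/def2-TZVP//B3LYP-D3(BJ)/def2-SVP, in electronic energy in the gas phase, moves the barrier, counted from the reactant at its lowest located minimum, by 0.8 kcal/mol, which counts as about the same.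

That leaves where the step ends up. The path closes with a 3.0 kcal/mol reaction energy in electronic energy between the minima at the two ends of the path at B3LYP-D3(BJ)/def2-SVP in the gas phase. The calculation also has a 4.7 kcal/mol reaction energy in electronic energy between the minima at the two ends of the path at ωB97M-V/def2-TZVP//B3LYP-D3(BJ)/def2-SVP in the gas phase. Pulling the products apart gives a 6.5 kcal/mol reaction energy in electronic energy between the separate, relaxed molecules of the two sides at ωB97M-V/def2-TZVP//B3LYP-D3(BJ)/def2-SVP in the gas phase. The blind forecast of -4.0 kcal/mol for the reaction energy in electronic energy between the separate, relaxed molecules of the two sides at ωB97M-V/def2-TZVP//B3LYP-D3(BJ)/def2-SVP in the gas phase lies 10.5 kcal/mol under the calculated value.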